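Here is the problem on the whiteboard. We take the rearrangement `O=C(O)[C:5](=[C:6]=[C:7]=O)[OH:3]>>O=C(O)[C:5]#[C:6][C:7](=O)[OH:3]`, in which one molecule gives one molecule. For the convention, energies are given in electronic energy at B3LYP-D3/TZVP in the gas phase, unless something else is named, and a barrier is counted from the reactant as the data set optimised it on its own. The RGD1 data set reports no path followed from this saddle point at a DFT level; it assigned the saddle point to this reaction with a trained classifier; the energies, at B3LYP-D3/TZVP, are the set's own, and the bond orders and charges are ours, at B3LYP-D3(BJ)/def2-SVP on the set's geometries. The data set lists this step in the opposite direction: the side told here as the reactant is the one that it lists as the product, and the barrier told here is counted from the data set's own energies of the saddle point and of that side. We ask how high the barrier is, and what lengths the breaking and the forming carbon-oxygen bonds have at the transition state.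

Let us read the reactant `O=[C:7]=[C:6]=[C:5]([OH:3])C(=O)O` as drawn. C5 carries a carboxylic acid group and the hydroxyl oxygen O3, and it is doubly bonded to C6. C6 is doubly bonded to C7, and C7 is doubly bonded to its own terminal oxygen. In the product `O=C(O)[C:5]#[C:6][C:7](=O)[OH:3]`, O3 sits on C7, which now belongs to a second carboxylic acid group, and a triple bond joins C5 and C6.

Now we compare the two drawings bond by bond. O3-C5 breaks. C7-O3 forms. The hydrogen on O3 is attached to O3 on both sides, so the hydroxyl group shifts as a whole. Between C5 and C6 the drawn double bond is a triple bond in the product, and between C6 and C7 the drawn double bond is a single bond in the product.

What kind of transition state does this ask for? The reacting atoms are O3, C5, C6 and C7, and at the saddle point they form a ring of four atoms. Where does O3 sit between its two carbons in that ring? For this case the calculation gives lengths of 1.96 Å for O3-C5 and 1.85 Å for C7-O3 at the transition state.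

How far has each bond changed in that picture? A word on terms before we answer: by bond order is meant the Wiberg bond order in the IAO basis, by charge the IAO charge, at B3LYP-D3(BJ)/def2-SVP on the data set's geometries. On the two bonds to oxygen, O3-C5 has made 67% of its change in bond order at the transition state, and C7-O3 has made 39% of its change in bond order. For the carbon chain the calculation gives C6-C5 with a bond order of 2.14 and C7-C6 with a bond order of 1.17. And where does the saddle point stand between the two sides? By the calculation, the two forming and breaking bonds have made 53% of their change in bond order on average, and the saddle point is central.

How is the charge spread over the shifting group and its two carbons? The calculation puts -0.63 e on O3 at the transition state, with 0.14 e on C5 and 0.54 e on C7.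

Now the height, which is our main question. What does it cost to hold a hydroxyl group between two carbons in a ring of four? For this step the calculation gives a barrier of 68.0 kcal/mol in electronic energy at B3LYP-D3/TZVP in the gas phase (above the reactant as the data set optimised it on its own). How do the two sides compare in energy? The calculation gives a reaction energy in electronic energy at B3LYP-D3/TZVP in the gas phase (between the molecules of the two sides, each as the data set optimised it on its own) that comes to -1.3 kcal/mol. For the way back we have a 69.2 kcal/mol reverse barrier in electronic energy at B3LYP-D3/TZVP in the gas phase (above the product as the data set optimised it on its own).

In short: a barrier of 68.0 kcal/mol in electronic energy at B3LYP-D3/TZVP in the gas phase (above the reactant as the data set optimised it on its own); O3-C5 at 1.96 Å and C7-O3 at 1.85 Å at the transition state.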